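Which bonds have to be made and broken in `COc1ccc([C:7]2=[CH:9][C:6](=O)[C@H:2]2C#N)cc1>>COc1ccc(/[C:7]([CH:9]=[C:6]=O)=[CH:2]/C#N)cc1`, and what sits at the atoms that react?

C6-C2 has to break, and the only bonds to be made are second bonds between atoms that are already neighbours: C6-C9 and C7-C2 each rise to a double bond, while C9-C7 drops to a single bond. As drawn, from left to right, this step is an electrocyclic ring opening of a cyclobutenone to a vinylketene.

Start with the left side. The molecule there holds a four-membered ring of four carbons, running C7, C9, C6, C2 and back to C7. C6 is the carbonyl carbon of that ring, with its oxygen doubly bonded to it. C2 lies between C6 and C7 and is a stereocentre as drawn, bearing one hydrogen and a cyano group. C7 bears a para-methoxyphenyl group, and C9 bears one hydrogen.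

On the right side, the same four carbons form an open chain, C2, C7, C9, C6, and the two carbons of the broken bond are its two ends. C6 is now the central carbon of the ketene unit, bonded to C9 and to its oxygen and to nothing else. C2 is a doubly bonded carbon with its hydrogen and cyano group, and the stereocentre drawn there on the left is gone. The drawing gives a fixed arrangement of groups about the new double bond at C2. C7, an inner carbon of the chain, bears the para-methoxyphenyl group.

Reaction energies are differences between the minima at the two ends of the path; all energies are electronic energies in the gas phase; the geometries come from B3LYP-D3(BJ)/def2-SVP and stay the same at both levels. The reaction energy of this step is -4.0 kcal/mol at M06-2X/def2-TZVP, -1.8 kcal/mol at ωB97M-V/def2-TZVP; that is a shift of +2.2 kcal/mol. In this class, with 127 steps counted, the shift has a median of +2.6 kcal/mol, eight of ten from +2.1 kcal/mol to +3.4 kcal/mol; this step, one of those counted, lies inside that span. With a further step of this class in hand, add 2.6 kcal/mol to the value at M06-2X/def2-TZVP, and the result estimates its reaction energy at ωB97M-V/def2-TZVP, give or take 0.8 kcal/mol, as far as that span reaches from the median; that margin is on the change of level alone. Applied to this step, the rule turns -4.0 kcal/mol into -1.4 kcal/mol (plus 2.6 kcal/mol); the calculation at ωB97M-V/def2-TZVP has -1.8 kcal/mol; the difference, 0.4 kcal/mol, is inside the margin.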